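`O=[N+]([O-])c1cccc([C:10]([CH:8]=[C:2]=[O:7])=[O:3])c1.C[C:6]#[CH:9]`

A phenyl ring with a nitro group meta to the point of attachment stands on C10, and a methyl group stands on C6, in the step `O=[N+]([O-])c1cccc([C:10]([CH:8]=[C:2]=[O:7])=[O:3])c1.C[C:6]#[CH:9]>>C[c:6]1[c:2](=[O:7])[cH:8][c:10](-c2cccc([N+](=O)[O-])c2)[o:3][cH:9]1`. As drawn, from left to right, this step is a [4+2] cycloaddition of an alpha-oxoketene with an alkyne to a 4H-pyran-4-one.

The alpha-oxoketene `O=[N+]([O-])c1cccc([C:10]([CH:8]=[C:2]=[O:7])=[O:3])c1` offers a sequence of four atoms: O3, C10, C8 and C2. O3 is a ketone oxygen, double-bonded to C10. C10 bears the aryl ring and is joined by a single bond to C8. C8 carries one hydrogen and is double-bonded to C2, the ketene carbon, which is also double-bonded to O7. The neighbours of the reacting carbons are therefore an aryl ring at one place, a hydrogen at another and a terminal oxygen at a third.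

The alkyne `C[C:6]#[CH:9]` has the triple bond C9-C6. C9 is the terminal carbon and carries one hydrogen, while C6 carries the methyl group.

Two bonds form: O3-C9 joins the ketone oxygen to the hydrogen-bearing alkyne carbon, and C2-C6 joins the ketene carbon to the methyl-bearing alkyne carbon. Within the sequence of four atoms, O3-C10 drops to a single bond, C10-C8 rises to a double bond, and C8-C2 drops to a single bond. C9-C6, a triple bond in the alkyne, is a double bond as drawn in the product. No bond of the aryl ring or of its nitro group changes as drawn.

New in `C[c:6]1[cH:9][o:3][c:10](-c2cccc([N+](=O)[O-])c2)[cH:8][c:2]1=[O:7]` is a six-membered ring with O3 as its ring oxygen, in which C2 bears O7 as a ring ketone.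

The geometries come from B3LYP-D3(BJ)/def2-SVP; the barriers, electronic energies in the gas phase, count from the separated molecules. From M06-2X/def2-TZVP to ωB97M-V/def2-TZVP this step's barrier goes from 25.3 kcal/mol to 24.4 kcal/mol: by -0.9 kcal/mol. That move has a median of -0.8 kcal/mol in its class (47 steps computed alike) and runs from -1.6 kcal/mol to -0.2 kcal/mol in eight of ten: this step lies inside that span. Add the class's median to a barrier at M06-2X/def2-TZVP: in eight of ten or more of these steps the sum lay within 0.8 kcal/mol of the barrier at ωB97M-V/def2-TZVP; on a next step of the class allow for as much. For this step the sum is 24.5 kcal/mol and the barrier at ωB97M-V/def2-TZVP 24.4 kcal/mol: 0.1 kcal/mol apart, within the allowance.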